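The case pairs two small molecules. In `N=[C:2]=[CH2:4]` the carbon C2 carries an imine nitrogen on one side and the terminal methylene carbon C4 on the other, both through double bonds as drawn. In `[H]/N=[CH:3]\[NH2:1]` the carbon C3 bears one hydrogen, a doubly bonded imine nitrogen and the amino nitrogen N1. The product `[H]/N=[C:2](/[CH2:4]/[CH:3]=N\[H])[NH2:1]` has the amino group on C2 and the methylene carbon C4 between C2 and C3. Read from these drawings, C4-C3 forms, C2-N1 forms and N1-C3 breaks, while C4-C2 drops to a single bond. In effect the two carbons of the cumulated unit are inserted between C3 and its amino group. At the saddle point the reacting atoms N1, C2, C4 and C3 form a ring of four atoms.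

The saddle point and the minima on both sides were optimised at B3LYP-D3(BJ)/def2-SVP in the gas phase; every other level enters as a single point on those structures. The convention for what comes next is this: unless something else is named, an energy here is an electronic energy at B3LYP-D3(BJ)/def2-SVP in the gas phase, and a barrier is counted from the separated molecules.

Two questions remain open for this saddle point. What does the dispersion term contribute to the barrier? What does a change of level do to the number a reader takes away?

On the first point, at B3LYP-D3(BJ)/def2-SVP, in electronic energy, the D3(BJ) dispersion term lowers the barrier, counted from the separated molecules, by 5.2 kcal/mol. On the second, in electronic energy in the gas phase, the change from B3LYP-D3(BJ)/def2-SVP to ωB97M-V/def2-TZVP//B3LYP-D3(BJ)/def2-SVP raises the barrier, counted from the separated molecules, by 3.7 kcal/mol.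

How high, then, is the barrier at each of the three levels? For this four-atom exchange, the barrier in electronic energy above the separated molecules in the gas phase, always with the saddle point and the minima on both sides as optimised at B3LYP-D3(BJ)/def2-SVP, comes to 46.0 kcal/mol at B3LYP-D3(BJ)/def2-SVP, 51.2 kcal/mol at B3LYP/def2-SVP and 49.7 kcal/mol at ωB97M-V/def2-TZVP.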